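In `C#[C:9][CH2:7][N:2](N)[C:5](N)=O>>N[N:2]=[CH2:7].C#[C:9][C:5](N)=O`, C5-C9 forms, C7-C9 breaks and N2-C5 breaks. In this step, as in every member of its class, a carbon-carbon bond forms, a carbon-carbon bond breaks, a carbon-nitrogen bond breaks and a carbon-nitrogen single bond becomes a double bond; the members are steps that start from one molecule, all from two public data sets and recomputed here. Of a structure only the changing bonds, and which of them have an atom in common, decide on membership; 10 non-hydrogen atoms is the largest member's size.

What is the starting molecule? It is an open chain that branches at N2. This nitrogen carries three groups: an amino group, the methylene carbon C7 and the carbonyl carbon C5. C5 bears the carbonyl oxygen and a second amino group. C7 is bonded to C9, an alkyne carbon whose triple bond joins it to a terminal carbon with one hydrogen.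

What changes at each reacting atom? At C9, the partner changes from C7 to C5. At N2, the partner C5 is gone, and C7-N2 rises to a double bond. At the saddle point, the reacting atoms C5, C9, C7 and N2 form a ring of four atoms.

Which molecules come out? There are two. In `[CH2:7]=[N:2]N`, the new feature is the double bond C7-N2: C7 is now a methylene end, and N2 bears the amino group alone. In `C#[C:9][C:5](N)=O`, the new bond is C5-C9: the alkyne carbon C9 now bears the carbonyl carbon C5, with its oxygen and amino group.

The two barriers told here count from the minimum at the reactant end of the path; in this class one molecule passes through the saddle point; all at B3LYP-D3(BJ)/def2-SVP in the gas phase, the geometries and harmonic frequencies too. The zero-point energy is the vibrational energy left at absolute zero; the saddle point's share less the starting point's is added to the electronic barrier. For this step the calculation gives 96.7 kcal/mol in electronic energy and 92.9 kcal/mol with zero-point energy: its correction is -3.8 kcal/mol. The class is counted over 151 steps: their median correction is -3.2 kcal/mol, and four in five of them fall between -4.2 kcal/mol and -2.4 kcal/mol; the step told here lies inside that range. On a further step of the class take 3.2 kcal/mol off the electronic barrier and keep a margin of 1.0 kcal/mol: that held in at least four of five counted steps. 96.7 kcal/mol less 3.2 kcal/mol leaves 93.5 kcal/mol; computed: 92.9 kcal/mol; the gap, 0.6 kcal/mol, lies inside the margin.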